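Which bonds have to be made and broken in `[CH2:6]=[O+:1][O-:3].C[C:5](C)=[CH2:8]>>C[C:5]1(C)[CH2:6][O:1][O:3][CH2:8]1`? C6-C5 and O3-C8 are the two bonds that form, and neither exists on the left-hand side. No bond breaks outright: C6-O1 drops to a single bond, and C5-C8 drops to a single bond. Both of these links remain in the product.

The step drawn here, read from left to right, is a 1,3-dipolar cycloaddition of a carbonyl oxide to an alkene.

What is each molecule? `[CH2:6]=[O+:1][O-:3]` is the carbonyl oxide, a chain of three heavy atoms, C6, O1 and O3. C6 is doubly bonded to O1, which carries a formal positive charge. O3 is singly bonded to O1 and carries a formal negative charge. `C[C:5](C)=[CH2:8]` is the alkene, with four carbon atoms in all, and its double bond joins C5 to C8.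

What sits on the reacting atoms? C6 bears two hydrogens and nothing else besides O1. C8 is a methylene end and also bears two hydrogens. C5 bears two methyl groups and no hydrogen. O3 is the terminal atom of its chain and bears no group, and its only neighbour in the carbonyl oxide is O1.

Which end meets which? As drawn, the new bond from C6 goes to C5, the alkene carbon with the two methyl groups. The new bond from O3 goes to C8, the methylene end.

What comes out? The product is `C[C:5]1(C)[CH2:6][O:1][O:3][CH2:8]1`, and it is drawn with no formal charges. It is a saturated five-membered ring with two oxygen atoms side by side. Going round it, one passes C5, C6, O1, O3 and C8, and then returns to C5. C5 now stands between C6 and C8 and still holds its two methyl groups, so it has four carbon neighbours and no hydrogen. C6 and C8 each keep their two hydrogens, and each has one oxygen neighbour in the ring. The two oxygen atoms stay joined to each other by a link drawn single on both sides of the arrow.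

How far have C6-C5 and O3-C8 come at the saddle point of this step?

Energies are electronic, at B3LYP-D3(BJ)/def2-SVP in the gas phase, counted from the complex of the two partners; how far a bond has come means the share made of its change in Wiberg bond order between the path's two ends. 4.3 kcal/mol up to the saddle point, -57.6 kcal/mol from end to end of the path. At the saddle point C6-C5 measures 2.39 Å (bond order 0.22) and O3-C8 measures 2.41 Å (bond order 0.20).

On the mean the two forming bonds have come 21% of their way at the saddle point; the 97 steps of its class computed alike show a median of 21%, eight of ten between 17% and 27%: this step lies inside that span. Halved at the median of their reaction energies, -52.6 kcal/mol, these steps show a median of 20% at the saddle points of the more downhill half and of 25% in the other half: in this class the bonds have come less far at the saddle points of the more downhill steps; this step is of the more downhill half. Over 159 classes computed alike the classes' saddle points lie at a median of 26% in the most downhill third of the classes, by their median reaction energies (-108.0 kcal/mol to -34.6 kcal/mol), of 39% in the middle third and of 51% in the third at the uphill end (-9.5 kcal/mol to +38.3 kcal/mol); this step's class, at -52.6 kcal/mol, stands in the first third; for related steps textbooks know this direction, the more downhill the earlier the saddle point, as the Hammond postulate. On a next step of this step's class allow for 6 points to either side of the class's median: eight of ten or more of its steps lie within that; less far the more downhill that next step is.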